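The case under discussion is drawn as `c1coc([C@@H:1]([CH2:7][CH:6]=[CH2:8])[CH:9]=[CH2:3])c1>>c1coc(/[CH:1]=[CH:9]/[CH2:3][CH2:8][CH:6]=[CH2:7])c1`. In the reactant, the stereocentre C1 carries one hydrogen, a furan ring bound through the ring carbon next to oxygen, a vinyl group made of C9 and C3, and an allyl group attached through its methylene carbon C7, with C6 and C8 as its alkene carbons. The two alkene units, C9-C3 and C6-C8, are linked through C1 and C7 alone, and C3 and C8 are both unsubstituted methylene ends.

As drawn, from left to right, this step is a Cope rearrangement.

Between the two drawn structures, C8-C3 forms and C7-C1 breaks. C9-C3 drops to a single bond, and C8-C6 drops to a single bond. C1-C9 rises to a double bond, and C6-C7 rises to a double bond. In the calculation, C1, C9, C3, C8, C6 and C7 form a ring of six atoms at the saddle point, chair in shape. The product is an open chain: C1 now bears the furan ring and one hydrogen on a trans double bond, C3 and C8 are adjacent methylene groups, and C7 is a methylene end.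

The two barriers are taken from the reactant at its lowest located minimum; one level serves throughout, B3LYP-D3(BJ)/def2-SVP in the gas phase, for geometries and harmonic frequencies too; in this class one molecule passes through the saddle point. No vibration is ever at rest; what all of them keep at absolute zero is the zero-point energy, and its change enters the barrier. In electronic energy the barrier is 27.9 kcal/mol, with zero-point energy 27.1 kcal/mol: this step's correction comes to -0.8 kcal/mol. Counted over 506 of the class's steps, the correction has a median of -1.1 kcal/mol; the middle four fifths reach from -1.5 kcal/mol to -0.5 kcal/mol; the step told here lies inside that range. With only the electronic barrier of a further step in hand: take off 1.1 kcal/mol, keep 0.6 kcal/mol as margin; at least four of five counted steps lay inside. Checked on this step itself: 26.8 kcal/mol from the rule, 27.1 kcal/mol from the calculation, a distance of 0.3 kcal/mol, inside the margin. With the geometries unchanged, a better level, ωB97M-V/def2-TZVP, gives this step an electronic barrier of 35.9 kcal/mol.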